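What must be made and broken in `[CH:1]#[N+:5][CH2-:8].C/[CH:2]=[CH:4]/OC(F)(F)F>>C[C@@H:2]1[CH:1]=[N:5][CH2:8][C@H:4]1OC(F)(F)F`? C1-C2 forms. C8-C4 forms. No bond breaks. I read the left molecule next. C1 carries one hydrogen and is bonded to N5. C8 is the methylene end, also bonded to N5. N5 stands between them with the formal plus charge, and C8 holds the formal minus charge. Now the right molecule. C2 bears the methyl group. C4 bears the oxygen that carries the trifluoromethyl group. C2-C4 drops to a single bond, and C1-N5 drops from a triple to a double bond. C1 ends up bonded to C2, C8 ends up bonded to C4, and a ring closes. I count its atoms in the product: C2, C1, N5, C8, C4. That makes five.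

The step drawn here, read from left to right, is a 1,3-dipolar cycloaddition of a nitrile ylide to an alkene.

I fix the structures now. The saddle point and the minima on both sides were optimised at B3LYP-D3(BJ)/def2-SVP. Every other level here is a single point on those structures. What barrier does each level assign to this one saddle point? How far apart do the levels stand? What reaction energy does each one assign? For the energies, here the level is B3LYP-D3(BJ)/def2-SVP in the gas phase, energies are told in electronic energy and a barrier is measured from the separated molecules, save where something else is named.

I take the shifts before the values. I begin with B3LYP/def2-SVP. Going from B3LYP-D3(BJ)/def2-SVP to B3LYP/def2-SVP//B3LYP-D3(BJ)/def2-SVP, in electronic energy in the gas phase, raises the barrier, counted from the separated molecules, by 7.5 kcal/mol. Now I change the functional and keep the basis set. Going from B3LYP-D3(BJ)/def2-SVP to PBE0-D3(BJ)/def2-SVP//B3LYP-D3(BJ)/def2-SVP, in electronic energy in the gas phase, moves the barrier, counted from the separated molecules, by 0.7 kcal/mol: the two values count as about the same. I stay with that functional and change the basis set. Going from B3LYP-D3(BJ)/def2-SVP to PBE0-D3(BJ)/def2-TZVP//B3LYP-D3(BJ)/def2-SVP, in electronic energy in the gas phase, raises the barrier, counted from the separated molecules, by 1.7 kcal/mol. Then I change both at once. Going from B3LYP-D3(BJ)/def2-SVP to M06-2X/6-311+G(d,p)//B3LYP-D3(BJ)/def2-SVP, in electronic energy in the gas phase, raises the barrier, counted from the separated molecules, by 1.1 kcal/mol.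

Now the barriers themselves, in the same order. The saddle point carries a barrier of 6.8 kcal/mol in electronic energy above the separated molecules at B3LYP-D3(BJ)/def2-SVP in the gas phase. Next in the row stands a barrier of 14.3 kcal/mol in electronic energy above the separated molecules at B3LYP/def2-SVP//B3LYP-D3(BJ)/def2-SVP in the gas phase. Then comes a barrier of 6.1 kcal/mol in electronic energy above the separated molecules at PBE0-D3(BJ)/def2-SVP//B3LYP-D3(BJ)/def2-SVP in the gas phase. I write down a barrier of 8.5 kcal/mol in electronic energy above the separated molecules at PBE0-D3(BJ)/def2-TZVP//B3LYP-D3(BJ)/def2-SVP in the gas phase after that. The row closes with a barrier of 7.9 kcal/mol in electronic energy above the separated molecules at M06-2X/6-311+G(d,p)//B3LYP-D3(BJ)/def2-SVP in the gas phase.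

Now the reaction energies, in the same order. I start with a -70.5 kcal/mol reaction energy in electronic energy between the separate, relaxed molecules of the two sides at B3LYP-D3(BJ)/def2-SVP in the gas phase. Beside it stands a -64.1 kcal/mol reaction energy in electronic energy between the separate, relaxed molecules of the two sides at B3LYP/def2-SVP//B3LYP-D3(BJ)/def2-SVP in the gas phase. Then comes a -80.0 kcal/mol reaction energy in electronic energy between the separate, relaxed molecules of the two sides at PBE0-D3(BJ)/def2-SVP//B3LYP-D3(BJ)/def2-SVP in the gas phase. I note a -76.9 kcal/mol reaction energy in electronic energy between the separate, relaxed molecules of the two sides at PBE0-D3(BJ)/def2-TZVP//B3LYP-D3(BJ)/def2-SVP in the gas phase after that. The row closes with a -76.3 kcal/mol reaction energy in electronic energy between the separate, relaxed molecules of the two sides at M06-2X/6-311+G(d,p)//B3LYP-D3(BJ)/def2-SVP in the gas phase.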